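Chlorine on one partner and a methylene group on the other are the groups that sit at the reacting atoms in `Cl[C:1]#[N+:5][O-:9].COc1ccc(C[C:8]#[CH:2])cc1>>COc1ccc(C[c:8]2[c:1](Cl)[n:5][o:9][cH:2]2)cc1`. The step drawn here, read from left to right, is a 1,3-dipolar cycloaddition of a nitrile oxide to an alkyne.

The nitrile oxide is `[O-:9][N+:5]#[C:1]Cl`, a chain of four atoms: chlorine, C1, N5 and O9. C1 carries the chlorine and is joined to N5 by a triple bond. N5 bears the formal plus charge. O9 is joined to N5 by a single bond, bears the formal minus charge and has no other neighbour.

The alkyne is `[CH:2]#[C:8]Cc1ccc(OC)cc1`. Its triple bond lies between C8 and C2, at the end of the molecule. C2 is the terminal carbon and bears one hydrogen. C8 bears a methylene group, and that methylene links it to a benzene ring, which carries a methoxy group para to the methylene.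

Two bonds form. C1-C8 joins the chlorine-bearing carbon to the alkyne carbon with the methylene group. O9-C2 joins the oxygen to the alkyne carbon with the hydrogen. The triple bond C1-N5 drops to a double bond, and the triple bond C8-C2 drops to a double bond. Nothing leaves: every atom of both molecules is still there on the right-hand side. At the saddle point the reacting atoms form a ring of five atoms.

The product, `COc1ccc(C[c:8]2[cH:2][o:9][n:5][c:1]2Cl)cc1`, has a new five-membered ring in which nitrogen and oxygen stand side by side; C1 now bears the chlorine, C8 the methylene group and C2 its hydrogen.

Both barriers count from the separated molecules, at B3LYP-D3(BJ)/def2-SVP in the gas phase, with geometries and harmonic frequencies of that level; in this class two molecules meet at the saddle point. Zero-point energy is what a molecule's vibrations keep at absolute zero; a barrier takes in its change from starting point to saddle point. In electronic energy 5.0 kcal/mol, with zero-point energy 5.8 kcal/mol: this reaction's correction comes to +0.8 kcal/mol. Four in five of 118 counted reactions of the class show a correction from +0.3 kcal/mol to +1.0 kcal/mol, median +0.6 kcal/mol. Adding 0.6 kcal/mol to the electronic barrier of each of these reactions gave the one with zero-point energy to within 0.4 kcal/mol in at least four cases in five: the margin to keep. For this reaction the sum is 5.6 kcal/mol, the computed barrier 5.8 kcal/mol: a gap of 0.2 kcal/mol, inside the margin.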